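Of the two new bonds in this step, which has come further at the transition state? The step as drawn is `C1CC12[CH:5]=[CH:1][CH:6]=[CH:4]2.COCC[CH:3]=[O:2]>>COCC[C@H:3]1[C@H:5]2C3(CC3)[C@H:4]([CH:6]=[CH:1]2)[O:2]1`. As drawn, from left to right, this step is a hetero-Diels-Alder reaction of a diene with a heterodienophile. Partner A is `[CH:1]1=[CH:5]C2([CH:4]=[CH:6]1)CC2`, which bears C1, C4, C5 and C6, and partner B is `COCC[CH:3]=[O:2]`, which bears O2 and C3.

Partner A is a five-membered ring with drawn double bonds C5-C1 and C6-C4. Its fifth ring atom is a spiro carbon that also belongs to a cyclopropane ring, and this carbon is bonded to both C5 and C4. Partner B has its carbonyl group, C3-O2, at the end of a chain that carries a methoxy group. C5-C3 and C4-O2 form. C5-C1, C6-C4 and C3-O2 drop to single bonds, and C1-C6 rises to a double bond.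

The two new bonds differ in kind: one joins carbon to carbon, the other carbon to oxygen. Does an intermediate separate their formation? The path runs in one stage.

What does the saddle point look like? The reacting atoms form a ring of six atoms at the transition state, and its shape is exo. The optimised structure has 1.95 Å for C5-C3 and 2.09 Å for C4-O2 at the transition state. The closed product carries C5-C3 at 1.57 Å at the product end of the path and C4-O2 at 1.45 Å. The motion across the saddle point has a single imaginary frequency of 528i cm-1, and of the stretching of the two forming bonds in the imaginary mode, C5-C3 makes up 71%.

How far has each bond come? Here the charges are IAO charges and the bond orders are of Wiberg's kind, in the IAO basis, at B3LYP-D3(BJ)/def2-SVP. The bond order of C5-C3 at the transition state, 0.53, is larger than that of C4-O2, 0.34. C5-C3 has made 56% of its change in bond order at the transition state, and C4-O2 has made 36% of its change in bond order. At the transition state, C5-C3 is further along than C4-O2.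

Where does this structure stand between the two ends of the path? On average the two forming bonds stand at 46% of their change in bond order at the transition state, and the saddle point is central.

Which partner gives electrons on the way there? Partner A has given up 0.27 e of charge at the transition state, and partner B has taken up 0.27 e of charge at the transition state.

Now the question of cost. What follows is electronic energy at ωB97M-V/def2-TZVP on geometries from B3LYP-D3(BJ)/def2-SVP in the gas phase, with each barrier counted from the separated molecules, wherever nothing else is named. The calculation gives a barrier of 26.3 kcal/mol above the separated molecules, in electronic energy at ωB97M-V/def2-TZVP//B3LYP-D3(BJ)/def2-SVP in the gas phase.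

What does it cost to bend each partner into shape? The electronic distortion energy of partner A at B3LYP-D3(BJ)/def2-SVP in the gas phase, 25.0 kcal/mol, is larger than that of partner B, 20.3 kcal/mol. How does the attraction between the bent partners enter? The 25.0 kcal/mol of electronic energy to distort partner A, the 20.3 kcal/mol of electronic energy to distort partner B and the electronic interaction energy of -22.1 kcal/mol between them add up to the barrier of 23.2 kcal/mol in electronic energy above the separated molecules at B3LYP-D3(BJ)/def2-SVP in the gas phase.

Where does the step end? The closed product comes with a reaction energy of -7.5 kcal/mol between the separate, relaxed molecules of the two sides, in electronic energy at ωB97M-V/def2-TZVP//B3LYP-D3(BJ)/def2-SVP in the gas phase.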